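`CC(C)/[CH:7]=[S+:9]/[O-:2].C/[CH:5]=[CH:8]\C(F)(F)F`

An isopropyl group sits on C7 of the first molecule, beside one hydrogen. C7 is drawn doubly bonded to S9, which carries the formal positive charge and holds O2 with the formal negative charge. In the second molecule a methyl group sits on C5 and a trifluoromethyl group on C8, each carbon also bearing one hydrogen, and the two groups are drawn cis across the C8-C5 double bond. The step as drawn is `CC(C)/[CH:7]=[S+:9]/[O-:2].C/[CH:5]=[CH:8]\C(F)(F)F>>CC(C)[C@@H:7]1[S:9][O:2][C@@H:5](C)[C@H:8]1C(F)(F)F`. As drawn, from left to right, this step is a 1,3-dipolar cycloaddition of a sulfine (a thiocarbonyl oxide) to an alkene.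

Which new bonds does the step make? Two bonds form. C7-C8 joins the carbon of the sulfine to the alkene carbon that bears the trifluoromethyl group, and O2-C5 joins the oxygen of the sulfine to the alkene carbon that bears the methyl group.

What becomes of the double bonds? C7-S9 drops to a single bond, and C8-C5 drops to a single bond. S9-O2 is drawn as a single bond on both sides of the arrow.

Which atoms meet at the saddle point? C7, C8, C5, O2 and S9 form a ring of five atoms there, and the transition state is exo.

What is new in the product? It holds a five-membered ring in which sulfur and oxygen are neighbours. C7 now bears the isopropyl group, C8 the trifluoromethyl group and C5 the methyl group, and these three carbons are drawn as stereocentres. S9 and O2 carry no formal charge.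

Barriers from the separated molecules, in electronic energy, in the gas phase, on geometries optimised at B3LYP-D3(BJ)/def2-SVP. At B3LYP/def2-SVP this step's barrier is 14.5 kcal/mol, at B3LYP-D3(BJ)/def2-SVP 4.8 kcal/mol: a move by -9.7 kcal/mol. The 423 steps of its class computed alike show -10.3 kcal/mol in the median for that change, eight of ten between -12.4 kcal/mol and -8.1 kcal/mol: this step lies inside that span. A next step of this class computed alike: its barrier at B3LYP/def2-SVP plus the class's median, give or take 2.2 kcal/mol, is what to expect at B3LYP-D3(BJ)/def2-SVP: it held in eight of ten or more of these steps. For this step too the sum came within the allowance: 4.2 kcal/mol, 0.6 kcal/mol from its barrier at B3LYP-D3(BJ)/def2-SVP. Oxidised sulfur needs a larger basis than def2-SVP. B3LYP-D3(BJ)/def2-SVP puts this step's barrier too low: on the same geometries ωB97M-V/def2-TZVP gives 17.4 kcal/mol.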